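Faced with `C/[CH:7]=[CH:4]/[C:8](=O)[CH2:6]N>>C[CH:7]([CH:4]=[C:8]=O)[CH2:6]N`, the forecaster thought of a shift of a carbon substituent across a three-atom conjugated frame. The drawing itself settles which atoms are involved. C6 carries the amino group and is bonded to the carbonyl carbon C8, while C7 carries the methyl group and is joined by a double bond to C4. On the right-hand side C6 is bonded to C7, C4 is joined to C8 by a double bond, and C8 keeps its oxygen as the end of a ketene. So C6-C8 breaks, C6-C7 forms, C8-C4 rises to a double bond and C4-C7 drops to a single bond. The carbon C4 in the middle of the frame stays bonded to both C7 and C8 throughout. No bond to hydrogen changes, and the amino group and the methyl group stay on the carbons that carry them. The questions the structures leave open are how high the step climbs, how long the two partial bonds are and where the transition state stands.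

The forecaster reasoned that a saturated carbon would have to migrate in one cyclic motion. It pictured that carbon suspended loosely between two carbons with no bond between them. It thought bonding would be lost at the transition state, and that this loss would make up the cost of the step. The forecaster argued that the substituents would moderate this cost. The amino group on C6 was thought to donate its lone pair toward that carbon as it became electron-poor. The oxygen-bearing frame from C7 through C4 to C8 should hold the complementary charge or spin. The methyl group on C7 should add slight help to the charge or radical character developing there. A transition state of such mixed character should lie beneath that of a bare alkyl shift, and the forecaster concluded that the cost would stay in place all the same. The forecaster expected the ketene to be less stable than the conjugated enone, so the step should be uphill. The forecaster expected the two partial bonds to C6 to be roughly equal in length. The forecaster judged the transition state to be central.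

The calculation can now speak to these items one at a time. The calculated structure at the top of the path carries a single imaginary frequency of 829i cm-1. Along the path the bonds change in one stage. Energy is the question to settle next. Unless something else is named, an energy here is an electronic energy at ωB97M-V/def2-TZVP on geometries from B3LYP-D3(BJ)/def2-SVP in the gas phase, and a barrier is counted from the minimum at the reactant end of the path. The calculated height of the step is a barrier in electronic energy above the minimum at the reactant end of the path at ωB97M-V/def2-TZVP//B3LYP-D3(BJ)/def2-SVP in the gas phase that comes to 84.0 kcal/mol. The blind forecast of 55.0 kcal/mol for the barrier in electronic energy above the minimum at the reactant end of the path at ωB97M-V/def2-TZVP//B3LYP-D3(BJ)/def2-SVP in the gas phase lies 29.0 kcal/mol under the calculated value. The balance of the whole step is a reaction energy of 4.5 kcal/mol in electronic energy between the minima at the two ends of the path at ωB97M-V/def2-TZVP//B3LYP-D3(BJ)/def2-SVP in the gas phase.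

Geometry is the next matter, beginning with the forming bond C6-C7. Its two calculated values are C6-C7 at 1.53 Å at the product end of the path and C6-C7 at 2.27 Å at the transition state. The forecast of 2.15 Å for C6-C7 is 0.12 Å shorter than the calculated value and counts as a hit. The breaking bond C6-C8 carries C6-C8 at 1.53 Å at the reactant end of the path and C6-C8 at 2.17 Å at the transition state. The forecast of 2.20 Å for C6-C8 is 0.03 Å longer than the calculated value and counts as a hit. C6-C8 at the transition state, 2.17 Å, is shorter than C6-C7, 2.27 Å.

Bond orders give a second measure of the same two bonds, and they also reach the frame. By bond order is meant the Wiberg bond order in the IAO basis, by charge the IAO charge, at B3LYP-D3(BJ)/def2-SVP. The two bonds to C6 carry a bond order of 0.36 for C6-C7 at the transition state and a bond order of 0.38 for C6-C8. Along the frame the values are a bond order of 1.46 for C8-C4 and a bond order of 1.29 for C4-C7. C6-C7 stands at 36% of its change in bond order, and C6-C8 stands at 61% of its change in bond order. How the motion is shared out between the two bonds is a separate question. C6-C7 makes up 31% of the stretching of the two forming and breaking bonds in the imaginary mode, and C6-C8 makes up 69% of the stretching of the two forming and breaking bonds in the imaginary mode. The two forming and breaking bonds have made 49% of their change in bond order on average at the transition state, and the calculation reports a synchronicity of 0.75 at the transition state. As to where the structure stands along the path, the blind forecast that the transition state would be central holds: the transition state is central.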